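`C1CC1[NH2+:5][BH3-:8].C[C:3](CC(F)F)=[O:1]>>C1CC1[NH:5][BH2:8].C[C@@H:3](CC(F)F)[OH:1]`

`C1CC1[NH2+:5][BH3-:8].C[C:3](CF)=[O:1]>>C1CC1[NH:5][BH2:8].C[C@@H:3](CF)[OH:1]`

The pair shown is made of two reactions of a single class: each time, from left to right as drawn, a transfer of two hydrogens from an amine borane to a carbonyl group.

Single change: the difluoromethyl member has a difluoromethyl group where the fluoro member has one fluorine atom. Left-hand side, for both: a cyclopropyl amine borane with H5 on N5 and H8 on B8, plus a ketone whose carbonyl carbon C3 holds O1 and a methyl group. N5 carries a formal plus charge and B8 a formal minus charge. Right-hand side, for both: a neutral molecule with B8 bonded to N5, now carrying neither H5 nor H8, plus a secondary alcohol with C3 drawn as a stereocentre. New on the right: H5-O1 and H8-C3 form. Gone from the left: H5-N5 and B8-H8 break, and C3-O1 drops to a single bond. The changed group stands on none of these atoms. In the difluoromethyl member, C3 holds a methylene carbon, and that carbon holds the difluoromethyl group. In the fluoro member, the methylene carbon on C3 holds the fluorine. Either way the changed group sits on the carbon next to C3, on the left-hand side and on the right-hand side alike.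

Lower means more negative or less positive, and a lower member is named only where the two differ by more than 1.0 kcal/mol; at neither level is a structure relaxed again: reactants and products stand as optimised at B3LYP-D3(BJ)/def2-SVP; only the level changes; the reaction energies stay electronic and in the gas phase; right-hand side less left-hand side, taken between the separate, relaxed molecules of the two sides: that is either member's reaction energy.

At B3LYP-D3(BJ)/def2-SVP the difluoromethyl member shows a reaction energy of -19.5 kcal/mol, the fluoro member one of -20.8 kcal/mol; the difference comes to 1.3 kcal/mol, and the lower value belongs to the fluoro member.

At ωB97M-V/def2-TZVP the reaction energy of the difluoromethyl member is -20.7 kcal/mol and that of the fluoro member -22.2 kcal/mol; the difference comes to 1.5 kcal/mol, and the lower value belongs to the fluoro member.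

The fluoro member's reaction energy less the difluoromethyl member's equals the energy of an exchange on paper, in which the fluoro member's reaction runs forwards and the difluoromethyl member's backwards.

From B3LYP-D3(BJ)/def2-SVP to ωB97M-V/def2-TZVP, -1.2 kcal/mol is the shift of the difluoromethyl member's reaction energy and -1.4 kcal/mol that of the fluoro member's; the difference reads -1.3 kcal/mol at B3LYP-D3(BJ)/def2-SVP and -1.5 kcal/mol at ωB97M-V/def2-TZVP and so changes by 0.2 kcal/mol.

For 275 counted pairs from 255 reactions of the class, the median sizes are 1.7 kcal/mol for the shift of a reaction energy and 0.5 kcal/mol for the change of a difference; in eight pairs out of ten the change stays at 1.3 kcal/mol or less; 200 pairs can be ranked at B3LYP-D3(BJ)/def2-SVP, and at ωB97M-V/def2-TZVP the ranking is unchanged in 185, reversed in none and lost, as too close, in 15; this pair was itself counted for the class.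

Given a further pair from this class, take the difference at ωB97M-V/def2-TZVP to be its value at B3LYP-D3(BJ)/def2-SVP: within 1.3 kcal/mol of that value eight times out of ten; in 185 of the 200 ranked pairs the lower member stays the same; for a single reaction energy the median shift is 1.7 kcal/mol: at least twice a difference's 0.5 kcal/mol; what is measured is the change of level, not the error of either level.

In this pair the difference changes by 0.2 kcal/mol, within the rule's 1.3 kcal/mol; the fluoro member stays the lower member, at B3LYP-D3(BJ)/def2-SVP and at ωB97M-V/def2-TZVP.

How often such an estimate holds was counted on some computed cases of the class; for further cases it may hold less often.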